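How high is the barrier of the step `COC(=O)[C:1]1=[C:6](c2ccc(C#N)cc2)[CH2:3][S:8](=O)(=O)[CH2:4]1>>COC(=O)[C:1]([C:6](c1ccc(C#N)cc1)=[CH2:3])=[CH2:4].O=[S:8]=O` at each of several levels of theory, and how far does each level lie from the one at which the geometries were optimised?

C3-S8 breaks, C4-S8 breaks, C3-C6 rises to a double bond, C1-C4 rises to a double bond, and C6-C1 drops to a single bond. The reactant is a ring of five atoms, C1, C6, C3, S8 and C4, with the ester group on C1, the cyanophenyl group on C6 and two oxygens on S8. S8 leaves with both its oxygens, and the four carbons remain as the open chain of the diene. As drawn, from left to right, this step is a cheletropic loss of sulfur dioxide from a 3-sulfolene to a diene.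

The saddle point and the minima on both sides were optimised at B3LYP-D3(BJ)/def2-SVP in gas phase; every other level named here is a single-point energy on those structures. How high is the barrier at the level of the geometry? What do the other levels give for this same saddle point? What reaction energy does each level give, and how far does each barrier lie from the first one?

For the numbers that come now, unless something else is named, an energy here is an electronic energy at B3LYP-D3(BJ)/def2-SVP in the gas phase, and a barrier is counted from the reactant at its lowest located minimum. The optimised structures themselves yield a 19.6 kcal/mol barrier in electronic energy above the reactant at its lowest located minimum at B3LYP-D3(BJ)/def2-SVP in the gas phase. Taking out the dispersion term brings a 21.2 kcal/mol barrier in electronic energy above the reactant at its lowest located minimum at B3LYP/def2-SVP//B3LYP-D3(BJ)/def2-SVP in the gas phase. A change of functional on the same basis set brings a 27.5 kcal/mol barrier in electronic energy above the reactant at its lowest located minimum at PBE0-D3(BJ)/def2-SVP//B3LYP-D3(BJ)/def2-SVP in the gas phase. The two remaining levels share another basis set. The first of them brings a 33.4 kcal/mol barrier in electronic energy above the reactant at its lowest located minimum at ωB97M-V/def2-TZVP//B3LYP-D3(BJ)/def2-SVP in the gas phase. The second brings a 34.4 kcal/mol barrier in electronic energy above the reactant at its lowest located minimum at ωB97X-D/def2-TZVP//B3LYP-D3(BJ)/def2-SVP in the gas phase.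

Now the two sides of the step, with the diene and sulfur dioxide apart from each other. The optimised structures yield a 7.9 kcal/mol reaction energy in electronic energy between the separate, relaxed molecules of the two sides at B3LYP-D3(BJ)/def2-SVP in the gas phase. Beside it stands a 1.7 kcal/mol reaction energy in electronic energy between the separate, relaxed molecules of the two sides at B3LYP/def2-SVP//B3LYP-D3(BJ)/def2-SVP in the gas phase. The third level brings a 19.4 kcal/mol reaction energy in electronic energy between the separate, relaxed molecules of the two sides at PBE0-D3(BJ)/def2-SVP//B3LYP-D3(BJ)/def2-SVP in the gas phase. The two levels with the other basis set bring a 16.3 kcal/mol reaction energy in electronic energy between the separate, relaxed molecules of the two sides at ωB97M-V/def2-TZVP//B3LYP-D3(BJ)/def2-SVP in the gas phase and a 16.9 kcal/mol reaction energy in electronic energy between the separate, relaxed molecules of the two sides at ωB97X-D/def2-TZVP//B3LYP-D3(BJ)/def2-SVP in the gas phase.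

The shifts of the barrier come in the same order, beginning with the dispersion term: at B3LYP-D3(BJ)/def2-SVP, in electronic energy, the D3(BJ) dispersion term lowers the barrier, counted from the reactant at its lowest located minimum, by 1.6 kcal/mol. On the same basis set, going from B3LYP-D3(BJ)/def2-SVP to PBE0-D3(BJ)/def2-SVP//B3LYP-D3(BJ)/def2-SVP, in electronic energy in the gas phase, raises the barrier, counted from the reactant at its lowest located minimum, by 7.9 kcal/mol. The other two shifts belong to the other basis set. For the first of them, going from B3LYP-D3(BJ)/def2-SVP to ωB97M-V/def2-TZVP//B3LYP-D3(BJ)/def2-SVP, in electronic energy in the gas phase, raises the barrier, counted from the reactant at its lowest located minimum, by 13.8 kcal/mol. For the second, going from B3LYP-D3(BJ)/def2-SVP to ωB97X-D/def2-TZVP//B3LYP-D3(BJ)/def2-SVP, in electronic energy in the gas phase, raises the barrier, counted from the reactant at its lowest located minimum, by 14.8 kcal/mol.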